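`FC(F)(F)c1ccc([C:8]#[N+:1][CH2-:3])cc1.CN(C)[C:6]#[N:7]`

Two bonds have to be made, C8-C6 and C3-N7, and the reaction to examine is `FC(F)(F)c1ccc([C:8]#[N+:1][CH2-:3])cc1.CN(C)[C:6]#[N:7]>>CN(C)[C:6]1=[N:7][CH2:3][N:1]=[C:8]1c1ccc(C(F)(F)F)cc1`. The step drawn here, read from left to right, is a 1,3-dipolar cycloaddition of a nitrile ylide to a cyano group. Partner A is `[CH2-:3][N+:1]#[C:8]c1ccc(C(F)(F)F)cc1`, which bears N1, C3 and C8, and partner B is `CN(C)[C:6]#[N:7]`, which bears C6 and N7. Nothing is drawn as breaking outright, yet the drawing demands two more changes: C6-N7 is triple in partner B and double in the product, and N1-C8 is triple in partner A and double in the product. The product is drawn with a five-membered ring. What sits on the reacting atoms? C8 bears a benzene ring with a trifluoromethyl group, C6 bears a dimethylamino group, and C3 is a methylene end with two hydrogens.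

The structures alone leave several things open. Which partner gives electrons to the other as they meet? How long are the new bonds at the transition state, and how far has each come? Do the changes happen in one go or in stages? How high is the barrier, and where does the step end?

Take the electrons. To judge them, the orbital levels of both partners have to be known. Partner A has the HOMO of partner A at -5.7 eV at B3LYP-D3(BJ)/def2-SVP and the LUMO of partner A at -2.0 eV at B3LYP-D3(BJ)/def2-SVP. Partner B has the HOMO of partner B at -6.6 eV at B3LYP-D3(BJ)/def2-SVP and the LUMO of partner B at 1.0 eV at B3LYP-D3(BJ)/def2-SVP. Of the two possible pairings, the gap from the HOMO of partner B to the LUMO of partner A at B3LYP-D3(BJ)/def2-SVP, 4.6 eV, is smaller than the gap from the HOMO of partner A to the LUMO of partner B at B3LYP-D3(BJ)/def2-SVP, 6.7 eV. Orbital levels say nothing about single atoms, so the charges on the reacting atoms have to be looked at as well. By bond order is meant the Wiberg bond order in the IAO basis, by charge the IAO charge, at B3LYP-D3(BJ)/def2-SVP. Partner A shows -0.10 e on C8 at the reactant end of the path beside 0.02 e on C8 at the transition state. Its methylene end shows -0.26 e on C3 at the reactant end of the path beside -0.14 e on C3 at the transition state. Partner B shows 0.20 e on C6 at the reactant end of the path beside 0.16 e on C6 at the transition state. Its nitrogen end carries -0.34 e on N7 at the reactant end of the path beside -0.38 e on N7 at the transition state.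

Now the geometry of the saddle point, which has lengths of 2.20 Å for C8-C6 and 2.49 Å for C3-N7. The yardstick for these two lengths is the finished ring, with a C8-C6 distance of 1.51 Å at the product end of the path and a C3-N7 distance of 1.44 Å. Distances alone do not measure progress, so the bond orders are needed too. The optimised structure has a bond order of 0.29 for C8-C6 at the transition state and a bond order of 0.19 for C3-N7. C8-C6 has covered 28% of the way to its product bond order, and C3-N7 has covered 18% of the way to its product bond order. The two forming bonds have made 23% of their change in bond order on average, and the step has a synchronicity of 0.78 at the transition state. What of the bonds already in place, C6-N7 and C3-N1? The same point carries a bond order of 2.49 for C6-N7 at the transition state and a bond order of 1.57 for C3-N1. Is there a second stage to look for? Along the path the bonds change in one stage. And where on the path does the saddle point lie? This is an early transition state.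

Only the energies remain to be asked about. What follows is electronic energy at ωB97M-V/def2-TZVP on geometries from B3LYP-D3(BJ)/def2-SVP in the gas phase, with each barrier counted from the complex of the two partners, wherever nothing else is named. The climb to the saddle point comes out as a barrier of 15.6 kcal/mol in electronic energy above the complex of the two partners at ωB97M-V/def2-TZVP//B3LYP-D3(BJ)/def2-SVP in the gas phase. Where does the step end? The path finishes with a -64.1 kcal/mol reaction energy in electronic energy between the minima at the two ends of the path at ωB97M-V/def2-TZVP//B3LYP-D3(BJ)/def2-SVP in the gas phase.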